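`Clc1ccc([C@@:6]23[CH:7]=[CH:5][C@@H:2]([CH:10]=[CH:8]2)[CH2:1][CH2:3]3)cc1`

Study note, starting from the drawing: a para-chlorophenyl group sits on C6, a single hydrogen sits on C2, and the methylene carbons C3 and C1 stand next to them in the step `Clc1ccc([C@@:6]23[CH:7]=[CH:5][C@@H:2]([CH:10]=[CH:8]2)[CH2:1][CH2:3]3)cc1>>Clc1ccc(-[c:6]2[cH:7][cH:5][cH:2][cH:10][cH:8]2)cc1.[CH2:1]=[CH2:3]`. As drawn, from left to right, this step is a retro-Diels-Alder loss of an alkene from a bicyclooctadiene to an arene. The left side is one molecule with two bridgeheads, C6 and C2, joined by three bridges of two carbons each. Two of these bridges are alkene units, C7-C5 and C10-C8. The third is the saturated bridge of C3 and C1, with C1-C3 drawn single. The right side has two molecules. One is para-chlorobiphenyl, where the carbons of the two alkene bridges and both bridgeheads make up a new benzene ring. The other is ethene, made of C1 and C3 with their hydrogens. Two bonds break: C6-C3 at the aryl-bearing bridgehead and C2-C1 at the hydrogen-bearing one. No bond forms between atoms that were apart on the left. C1-C3 rises to a double bond. C6-C7, C6-C8, C5-C2 and C2-C10 are drawn single on the left and gain double-bond character. C7-C5 and C10-C8 are drawn double on the left and end as bonds of the new ring. The class is one in which one molecule becomes two; each reaction energy is the difference between the separate, relaxed molecules of the two sides: what the product side has, less what the reactant side has; the level is B3LYP-D3(BJ)/def2-SVP in the gas phase, for geometries and harmonic frequencies too. For this step the calculation gives a reaction energy of -7.3 kcal/mol in electronic energy and of -11.3 kcal/mol with zero-point energy: its correction is -4.0 kcal/mol. The correction is a change in zero-point energy, the energy that every vibration keeps even at absolute zero: where one molecule splits, some of its vibrations turn into translation and rotation of the two parts, which takes from the product side's zero-point energy. Class aside, over 8,144 computed steps in which one molecule becomes two, none larger than 24 non-hydrogen atoms, the middle one of the corrections is -3.8 kcal/mol; four in five stay between -5.0 kcal/mol and -2.4 kcal/mol; where no class is known, take 3.8 kcal/mol off the electronic reaction energy and keep a margin of 1.4 kcal/mol. Among 149 counted steps of this class the median correction is -4.4 kcal/mol; -4.9 kcal/mol to -3.6 kcal/mol holds four in five; this step's own correction lies inside that range. For a further step of the class: take 4.4 kcal/mol off its electronic reaction energy to obtain the one with zero-point energy; margin 0.8 kcal/mol (how far that range reaches from its median); it is the correction's spread that the margin measures: how accurate the reaction energy is at this level is another matter. Worked on this step, the rule by the count of molecules gives -11.1 kcal/mol; computed: -11.3 kcal/mol; 0.2 kcal/mol apart, inside the count's margin of 1.4 kcal/mol. With the class known, -7.3 kcal/mol less 4.4 kcal/mol comes to -11.7 kcal/mol, which leaves 0.4 kcal/mol to the computed -11.3 kcal/mol, inside the class's margin of 0.8 kcal/mol; here the coarser rule comes nearer.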